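In `CC(C)c1cc2[c:10]([C:7](=[O:5])[O-:8])[n:1][o:4][c:9]2cc1F>>CC(C)c1cc([C:10]#[N:1])[c:9]([O-:4])cc1F.[C:7](=[O:5])=[O:8]`, two bonds have to break, C7-C10 and N1-O4.

As drawn, from left to right, this step is a Kemp decarboxylation, in which a 1,2-benzisoxazole-3-carboxylate loses carbon dioxide as the N-O bond breaks, drawn as one step.

What does the drawing place around those bonds? The reactant carries a five-membered ring fused to a benzene ring. C10 in that ring holds the carboxylate group, whose carbon is C7 and whose oxygens are O5 and O8, with the negative charge drawn on O8. N1 stands between C10 and O4, and O4 is joined to C9 of the benzene ring. A fluorine atom and an isopropyl group sit elsewhere on the benzene ring.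

And what do the products show? C10 is the carbon of the cyano group, with N1 as its nitrogen. O4 stands on C9 with the negative charge, and C7, O5 and O8 leave as carbon dioxide.

Do the two breaking bonds go in a single event, and which of them goes first? At the start of the path the calculation has C7-C10 measuring 1.53 Å at the reactant end of the path and N1-O4 measuring 1.41 Å. The saddle point has 1.80 Å for C7-C10 and 2.12 Å for N1-O4 at the transition state. Its motion carries a single imaginary frequency of 401i cm-1, and of the stretching of the two breaking bonds in the imaginary mode, C7-C10 makes up 46%.

Bond orders are Wiberg bond orders in the IAO basis and charges are IAO charges, at B3LYP-D3(BJ)/ma-def2-SVP (with p functions on hydrogen). How far has each bond come? The bond order of N1-O4 at the transition state, 0.36, is smaller than that of C7-C10, 0.51. C7-C10 stands at 45% of its change in bond order at the transition state, while N1-O4 stands at 67% of its change in bond order. Along the path N1-O4 changes before C7-C10. Along the path the bonds change in one stage, and the saddle point is central.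

Which atom takes up the electrons as N1-O4 opens? O4 goes from a charge of -0.21 e on O4 at the reactant end of the path to a charge of -0.52 e on O4 at the transition state.

What has happened by then to the neighbouring bonds? The transition state has C10-N1 with a bond order of 2.13 and O4-C9 with a bond order of 1.35.

How high is the barrier? Energies are given in electronic energy at ωB97X-D/def2-TZVP//B3LYP-D3(BJ)/ma-def2-SVP (with p functions on hydrogen) in a conductor-like polarizable continuum model of acetonitrile and a barrier is counted from the reactant at its lowest located minimum, unless something else is named; the geometries were optimised in that medium too. The climb comes out as a 26.4 kcal/mol barrier in electronic energy above the reactant at its lowest located minimum at ωB97X-D/def2-TZVP//B3LYP-D3(BJ)/ma-def2-SVP (with p functions on hydrogen) in a conductor-like polarizable continuum model of acetonitrile.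

How much does that height depend on the method? Keeping the structures of the saddle point and of the minima on both sides as B3LYP-D3(BJ)/ma-def2-SVP (with p functions on hydrogen) gave them, the barrier in electronic energy above the reactant at its lowest located minimum in a conductor-like polarizable continuum model of acetonitrile is 20.0 kcal/mol at B3LYP-D3(BJ)/ma-def2-SVP (with p functions on hydrogen), 17.1 kcal/mol at B3LYP-D3(BJ)/def2-TZVP, 29.1 kcal/mol at M06-2X/def2-TZVP, 27.8 kcal/mol at ωB97M-V/def2-TZVP and 26.4 kcal/mol at ωB97X-D/def2-TZVP.

Where does the step end? The separated products lie at a -25.3 kcal/mol reaction energy in electronic energy between the separate, relaxed molecules of the two sides at ωB97X-D/def2-TZVP//B3LYP-D3(BJ)/ma-def2-SVP (with p functions on hydrogen) in a conductor-like polarizable continuum model of acetonitrile.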